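Let us begin with what the drawing gives us. In `FC(F)[CH2:6][OH:7]`, C6 carries a difluoromethyl group, the hydroxyl oxygen O7 and the hydrogen H6, and O7 carries H7. In `CC(=O)OC[C:3](C(F)F)=[O:9]`, C3 is a carbonyl carbon doubly bonded to O9, with a difluoromethyl group on one side and on the other a methylene that bears the ester group. We write the whole step on the board as `FC(F)[CH2:6][OH:7].CC(=O)OC[C:3](C(F)F)=[O:9]>>FC(F)[CH:6]=[O:7].CC(=O)OC[C@H:3](C(F)F)[OH:9]`.

Reading across the arrow, H6 goes from C6 to C3 and H7 goes from O7 to O9. H6-C3 and H7-O9 form, while H6-C6 and O7-H7 break. C6-O7 rises to a double bond and C3-O9 drops to a single bond. The step drawn here, read from left to right, is an uncatalysed transfer of two hydrogens from an alcohol to a carbonyl group.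

The forecaster reasoned that the difluoromethyl group on C6 would make C6 a poorer hydride donor, and that the same group on C3 would make C3 a better hydride acceptor. It reasoned that the lack of any metal or acid to polarize the carbonyl should weigh on the barrier. The forecaster assumed a central saddle point, since the two hydrogens would be shared between four atoms there. It reasoned that the light proton between two oxygens should move more easily than the hydride between two carbons. It expected partial protonation of O9 to strengthen C3 as a hydride acceptor. The forecaster expected H7 to be largely shifted toward O9 at the saddle point, with H6 still closer to C6. It pictured a path in two stages over one transition state, with the proton shift as the earlier stage and the hydride shift as the later one.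

Now we follow the path from the reactant end. Unless something else is named, barriers are counted from the complex of the two partners and given in electronic energy, in the gas phase, at B3LYP-D3(BJ)/def2-SVP. Bond orders are Wiberg bond orders in the IAO basis and charges are IAO charges. We keep our eyes on H6-C3 and H7-O9, the two bonds that form. The point at 5% of the stretch of the path in which the bonds change has an electronic energy at B3LYP-D3(BJ)/def2-SVP in the gas phase of 10.9 kcal/mol above the complex of the two partners, with 1.90 Å for H6-C3 (bond order 0.05), 1.66 Å for H7-O9 (0.10), 1.11 Å for H6-C6 (0.87), 0.98 Å for O7-H7 (0.77).

Where does the transition state lie? 46% of the stretch of the path in which the bonds change lies before the transition state. And how high is it? The calculation gives a barrier that comes to 35.7 kcal/mol in electronic energy above the complex of the two partners at ωB97M-V/def2-TZVP//B3LYP-D3(BJ)/def2-SVP in the gas phase. Beside it stands a barrier that comes to 28.9 kcal/mol in electronic energy above the complex of the two partners at B3LYP-D3(BJ)/def2-SVP in the gas phase. The blind forecast of 36.0 kcal/mol for the barrier in electronic energy above the complex of the two partners at B3LYP-D3(BJ)/def2-SVP in the gas phase was 7.1 kcal/mol too high.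

How far along do the four bonds stand at the saddle point? At the transition state, H6-C3, H7-O9, H6-C6 and O7-H7 are about equally far along. On its position, the blind forecast that the transition state would be central holds: at the transition state the four forming and breaking bonds stand, on average, at 50% of their change in bond order; under 40% counts as early and over 60% as late, so it is central; the per cent of the stretch measures something else, the place on the way.

Do the bonds change together or one after the other? Along the path H7-O9 and H6-C3 change together, and along the path H6-C6 and O7-H7 change together. As for the sequence, the blind forecast that H7-O9 would change before H6-C6 along the path stays open: the calculation does not settle it. The forecast that the path would run in two stages does not hold: the path runs in one stage.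

Past the saddle point, we turn to H6-C6 and O7-H7, the two bonds that break. The point at 72% of the stretch of the path in which the bonds change has an electronic energy at B3LYP-D3(BJ)/def2-SVP in the gas phase of 16.5 kcal/mol above the complex of the two partners, with 1.12 Å for H6-C3 (bond order 0.81), 0.99 Å for H7-O9 (0.73), 1.68 Å for H6-C6 (0.11), 1.55 Å for O7-H7 (0.14). The point at 72% of that stretch is not the path's end: its energy stands 14.3 kcal/mol above the minimum at the product end of the path. The step has a reaction energy that comes to 2.2 kcal/mol in electronic energy between the minima at the two ends of the path at B3LYP-D3(BJ)/def2-SVP in the gas phase.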